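Student: In `[H]/[O+]=[C:6](\C)[N:3]([C:1](N)=O)[CH2-:8]>>C/[C:6](O)=[N:3]/[CH2:8][C:1](N)=O`, how does the amide carbon get from nitrogen onto the methylene carbon?

Tutor: Start with the bonds. C8-C1 forms and C1-N3 breaks. C8 is the anionic methylene carbon on N3, and C1 is the carbonyl carbon of the carbamoyl group, also on N3. C8, N3 and C1 are therefore the corners of a three-membered ring at the saddle point, and the carbamoyl group moves from one neighbour to the next. N3 also carries C6, the carbon of the protonated acetyl group, and in the product `C/[C:6](O)=[N:3]/[CH2:8][C:1](N)=O` C6-N3 rises to a double bond while the bond from C6 to its oxygen drops to a single bond.

How close has C8 come to C1 at the top, and how far has C1 let go of N3? The calculation gives lengths of 1.91 Å for C8-C1 and 1.52 Å for C1-N3 at the transition state. For reference, the starting structure has a C1-N3 distance of 1.48 Å at the reactant end of the path, and the finished molecule has a C8-C1 distance of 1.53 Å at the product end of the path.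

Which of the two changes runs in front? Here charges are IAO charges and bond orders are Wiberg bond orders in the IAO basis. By that count C8-C1 has made 46% of its change in bond order at the transition state, while C1-N3 has made 17% of its change in bond order. As for the sequence, along the path C1-N3 lags behind C8-C1, and along the path the bonds change in one stage. What does the motion across the saddle point consist of? The calculation finds that C8-C1 makes up 94% of the stretching of the two forming and breaking bonds in the imaginary mode.

Does the methylene carbon hand over its negative charge on the way? The calculation gives a charge of -0.52 e on C8 at the reactant end of the path and a charge of -0.36 e on C8 at the transition state.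

Now the heights; energies are given in electronic energy at B3LYP-D3(BJ)/def2-SVP in the gas phase, unless something else is named, and a barrier is counted from the minimum at the reactant end of the path. What does the shift cost? The calculation gives a 20.4 kcal/mol barrier in electronic energy above the minimum at the reactant end of the path at B3LYP-D3(BJ)/def2-SVP in the gas phase. Where does the step end? The calculation gives a -47.7 kcal/mol reaction energy in electronic energy between the minima at the two ends of the path at B3LYP-D3(BJ)/def2-SVP in the gas phase. On the same geometries the more reliable ωB97M-V/def2-TZVP gives this step a reaction energy of -55.0 kcal/mol.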